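Which groups sit on the reacting atoms? The structures as drawn in `[CH:1]#[N+:7][S-:5].C[CH:2]=[O:4]>>C[C@@H:2]1[S:5][N:7]=[CH:1][O:4]1` settle it. C1 is the carbon end of the nitrile sulfide: it bears one hydrogen and is joined to N7 by a triple bond. N7 bears no group. Its two neighbours are C1 and S5, and it carries the formal positive charge. S5 is the terminal atom of that chain, with the formal negative charge and no substituent. In the other molecule, an aldehyde, C2 is the carbonyl carbon. It bears one hydrogen and one methyl group, and it is joined to O4 by a double bond. O4 has no further substituent.

What kind of step joins these two molecules?

As drawn, from left to right, this step is a 1,3-dipolar cycloaddition of a nitrile sulfide to a carbonyl group.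

Which new bonds link the two molecules? Two bonds form. C1-O4 is the new bond from the carbon end of the chain to the carbonyl oxygen. S5-C2 is the new bond from the sulfur end of the chain to the carbonyl carbon. The chain of C1, N7 and S5 thus adds across the carbonyl group, its carbon end on oxygen and its sulfur end on carbon.

What becomes of the multiple bonds already present? O4-C2 drops to a single bond. C1-N7, drawn as a triple bond in the nitrile sulfide, stands as a double bond in the product. The formal charges on N7 and S5 are gone from the drawing of the product, which is neutral.

What does the product look like? It holds a five-membered ring, running from C2 to S5, on to N7, to C1, to O4 and back to C2. N7 stays joined to S5, and C1 now has O4 as a neighbour in addition to N7.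

Which groups come through unchanged? The hydrogen on C1 stays there. The methyl group and the hydrogen on C2 stay there as well. C2 now carries four different neighbours, namely the methyl group, the hydrogen, S5 and O4, and it is drawn as a stereocentre of one defined configuration.

Counted from the complex of the two partners, the energies are electronic, at B3LYP-D3(BJ)/def2-SVP in the gas phase; how far a bond has come is measured by the share made of its change in Wiberg bond order from end to end of the path.

10.5 kcal/mol is the barrier, -28.9 kcal/mol the reaction energy.

The saddle point has C1-O4 at 1.95 Å (bond order 0.32) and S5-C2 at 2.64 Å (bond order 0.33).

On the mean the two forming bonds have come 31% of their way at the saddle point; the 56 steps of its class computed alike show a median of 32%, eight of ten between 29% and 34%: this step lies inside that span.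

These steps split at their median reaction energy, -23.5 kcal/mol: the more downhill half has its saddle points at a median of 31%, the other half at 32%: within a point of each other: in this class the two halves do not part; this step is of the more downhill half.

Beside two other classes computed alike, from the most downhill on, each with its median reaction energy and the median of how far the bonds have come at its saddle points: a 1,3-dipolar cycloaddition of an azimine to an alkyne, 359 steps: -50.3 kcal/mol, 30%; this step's class, 56 steps: -23.5 kcal/mol, 32%; a loss of dinitrogen from a 2,5-disubstituted tetrazole to a nitrile imine, 256 steps: +19.1 kcal/mol, 68%.

Eight of ten or more of the steps of this step's class keep within 3 points of its median; allow for as much on a next step of the class. On the same geometries the more reliable ωB97M-V/def2-TZVP gives this step a reaction energy of -36.6 kcal/mol. At ωB97M-V/def2-TZVP the median reaction energy for this step's class would be about -36 kcal/mol in place of -23.5 kcal/mol.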